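As a synthetic chemist I look at the substituents before anything else, and here the partners are `Cl/[CH:4]=[CH:5]/[CH:2]=[CH2:7]` and `O=C[C:1](Cl)=[CH2:3]`. In `[CH2:7]=[CH:2]/[CH:5]=[CH:4]/Cl` the four carbons run C4, C5, C2, C7 in a row. A chlorine sits on the end carbon C4, the inner carbons C5 and C2 carry only hydrogen, and the other end, C7, is a bare methylene. In `[CH2:3]=[C:1](Cl)C=O` the carbon C1 carries a chlorine and the formyl group, and the other carbon of its double bond, C3, is again a bare methylene.

The drawn product is `O=C[C@:1]1(Cl)[CH2:7][CH:2]=[CH:5][C@@H:4](Cl)[CH2:3]1`. C7-C1 forms, joining a methylene to the carbon with the chlorine and the formyl group. C4-C3 forms, joining the other methylene to the carbon with the chlorine of the chain. C2-C5 rises to a double bond. C7-C2 drops to a single bond. C5-C4 drops to a single bond. C1-C3 drops to a single bond. The product is a six-membered carbon ring whose two chlorines stand on C1 and C4, with C3 between them, and the formyl group stays on C1 as drawn.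

The step drawn here, read from left to right, is a Diels-Alder reaction.

The saddle point and the minima on both sides were optimised at B3LYP-D3(BJ)/def2-SVP. At that saddle point the reacting atoms form a ring of six atoms, the shape is exo with the formyl group as reference, and the carbonyl group on C1 is s-cis. How high is the step, and how much energy comes out of it? And what happens to those numbers when other levels are applied to the same structures?

What follows is electronic energy at B3LYP-D3(BJ)/def2-SVP in the gas phase, with each barrier counted from the separated molecules, wherever nothing else is named. The geometry's own level puts a barrier of 10.5 kcal/mol at B3LYP-D3(BJ)/def2-SVP in the gas phase, in electronic energy, above the separated molecules in front of the step. Ring closure comes with a -47.2 kcal/mol reaction energy at B3LYP-D3(BJ)/def2-SVP in the gas phase, in electronic energy, between the separate, relaxed molecules of the two sides.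

Now for the single points, taken in the order their names suggest. A level from the same family of names, on another basis set, comes next, and it returns a barrier of 20.8 kcal/mol at B3LYP/6-31G(d)//B3LYP-D3(BJ)/def2-SVP in the gas phase, in electronic energy, above the separated molecules. For the whole step, that level has a -38.1 kcal/mol reaction energy at B3LYP/6-31G(d)//B3LYP-D3(BJ)/def2-SVP in the gas phase, in electronic energy, between the separate, relaxed molecules of the two sides. With B3LYP-D3(BJ)/def2-SVP as the reference, B3LYP/6-31G(d)//B3LYP-D3(BJ)/def2-SVP gives a barrier, counted from the separated molecules, that is 10.3 kcal/mol higher, in electronic energy in the gas phase.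

The next level keeps the basis set of the geometry's own level and changes the functional. Here the step has a barrier of 8.7 kcal/mol at PBE0-D3(BJ)/def2-SVP//B3LYP-D3(BJ)/def2-SVP in the gas phase, in electronic energy, above the separated molecules. Ring closure now comes with a -56.4 kcal/mol reaction energy at PBE0-D3(BJ)/def2-SVP//B3LYP-D3(BJ)/def2-SVP in the gas phase, in electronic energy, between the separate, relaxed molecules of the two sides. With B3LYP-D3(BJ)/def2-SVP as the reference, PBE0-D3(BJ)/def2-SVP//B3LYP-D3(BJ)/def2-SVP gives a barrier, counted from the separated molecules, that is 1.8 kcal/mol lower, in electronic energy in the gas phase.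

The remaining level changes both the functional and the basis set, and it carries a barrier of 17.4 kcal/mol at ωB97M-V/def2-TZVP//B3LYP-D3(BJ)/def2-SVP in the gas phase, in electronic energy, above the separated molecules. The whole step there comes with a -48.6 kcal/mol reaction energy at ωB97M-V/def2-TZVP//B3LYP-D3(BJ)/def2-SVP in the gas phase, in electronic energy, between the separate, relaxed molecules of the two sides. With B3LYP-D3(BJ)/def2-SVP as the reference, ωB97M-V/def2-TZVP//B3LYP-D3(BJ)/def2-SVP gives a barrier, counted from the separated molecules, that is 6.9 kcal/mol higher, in electronic energy in the gas phase.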